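The opening thought on seeing `N#Cc1cccc([N:5]=[N+:2]=[N-:1])c1.COC[C:4]#[CH:3]>>COC[c:4]1[n:5](-c2cccc(C#N)c2)[n:2][n:1][cH:3]1` goes to the two ends of the azide, N5 and N1, and to the alkyne carbons that receive them, C4 and C3. As drawn, from left to right, this step is a 1,3-dipolar cycloaddition of an azide to an alkyne. Partner A is `N#Cc1cccc([N:5]=[N+:2]=[N-:1])c1`, which bears N1, N2 and N5, and partner B is `[CH:3]#[C:4]COC`, which bears C3 and C4. In the drawing, N5 carries the aryl ring with its cyano group, C4 carries the methoxymethyl group, and C3 carries a hydrogen. Two bonds form, N5-C4 and N1-C3. The product contains a five-membered ring of three nitrogens and two carbons, and the aryl and methoxymethyl groups stand on neighbouring ring atoms.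

The forecaster reasoned that the cyano group would draw electron density out of the azide and make it a better acceptor toward the alkyne. It reasoned that the methoxymethyl group would release electron density only weakly through its saturated carbon, so that partner B would behave like an ordinary unactivated terminal alkyne. The forecaster concluded that neither partner was strongly polarized, and it reasoned that nothing in either molecule would ease the climb to the saddle point. The forecaster pictured both new bonds as partly formed there. The forecaster reasoned that the bond from the terminal nitrogen N1 to the unsubstituted carbon C3 should be the shorter and the more advanced. It reasoned that N5-C4 should trail because of repulsion between the aryl ring and the methoxymethyl group. The forecaster judged that the ring would still be incomplete and the alkyne bent but not fully rehybridized at that point, and it concluded that the transition state would be central.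

The calculation now takes over. What follows is electronic energy at ωB97M-V/def2-TZVP on geometries from B3LYP-D3(BJ)/def2-SVP in the gas phase, with each barrier counted from the separated molecules, wherever nothing else is named. The path has a single stage, and its saddle point has a single imaginary frequency of 404i cm-1. The climb to that saddle point is evaluated in two ways. One evaluation yields a barrier that comes to 9.2 kcal/mol above the separated molecules, in electronic energy at B3LYP-D3(BJ)/def2-SVP in the gas phase. The second arrives at a barrier that comes to 16.9 kcal/mol above the separated molecules, in electronic energy at ωB97M-V/def2-TZVP//B3LYP-D3(BJ)/def2-SVP in the gas phase. The blind forecast of 26.0 kcal/mol for the barrier in electronic energy above the separated molecules at ωB97M-V/def2-TZVP//B3LYP-D3(BJ)/def2-SVP in the gas phase was 9.1 kcal/mol too high. The far end of the path comes with a -73.4 kcal/mol reaction energy between the separate, relaxed molecules of the two sides, in electronic energy at ωB97M-V/def2-TZVP//B3LYP-D3(BJ)/def2-SVP in the gas phase.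

What does it cost to bring the two molecules into their saddle-point shapes? The electronic distortion energy of partner A at B3LYP-D3(BJ)/def2-SVP in the gas phase, 18.8 kcal/mol, is larger than that of partner B, 8.4 kcal/mol. Set against that cost is an electronic interaction energy of -18.1 kcal/mol between the two distorted partners at the transition state at B3LYP-D3(BJ)/def2-SVP in the gas phase.

The geometry of the saddle point is the next question. The optimised structure has N5-C4 measuring 2.28 Å at the transition state. The forecast of 2.32 Å for N5-C4 was 0.04 Å too long, which counts as a hit. The second forming bond appears with N1-C3 measuring 2.07 Å. The forecast of 2.18 Å for N1-C3 was 0.11 Å too long, which counts as a hit. The path ends with N5-C4 measuring 1.37 Å at the product end of the path and N1-C3 measuring 1.36 Å. Of the stretching of the two forming bonds in the imaginary mode, N5-C4 makes up 28%, and of the stretching of the two forming bonds in the imaginary mode, N1-C3 makes up 72%.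

Two further measures describe the electrons of the saddle point. Charges are IAO charges and bond orders are Wiberg bond orders in the IAO basis, at B3LYP-D3(BJ)/def2-SVP. At the nitrogen end of partner A, the calculation pairs N5 with a charge of -0.25 e at the reactant end of the path with N5 with a charge of -0.19 e at the transition state. The terminal nitrogen of the azide offers the corresponding pair, N1 with a charge of -0.16 e at the reactant end of the path and N1 with a charge of -0.13 e at the transition state. On partner B, the substituted carbon has C4 with a charge of -0.05 e at the reactant end of the path and C4 with a charge of -0.02 e at the transition state. The carbon bearing the hydrogen has C3 with a charge of -0.23 e at the reactant end of the path and C3 with a charge of -0.20 e at the transition state.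

The bond orders then describe how far the bonding has moved. The two forming bonds show an N5-C4 bond order of 0.24 and an N1-C3 bond order of 0.35. The two bonds inherited from the reactants show an N2-N1 bond order of 2.09 and a C4-C3 bond order of 2.52. N5-C4 has covered 20% of the way to its product bond order, and N1-C3 has covered 26% of the way to its product bond order. On average the two forming bonds stand at 23% of their change in bond order. The blind forecast that the transition state would be central does not hold: the saddle point is early.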